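`[Pd+:4](<-[OH:5][B-:2]([c:6]1cccs1)(O)O)(<-[P:3](c1ccccc1)(c1ccccc1)c1ccccc1)[c:1]1c(OC(F)F)nc(n(c1)[C@@H]1O[C@H](CO)[C@H]([C@H]1O)O)=O`

Two aryl groups share this step: the pyrimidinone ring of a nucleoside sits on palladium through C1, and the thienyl ring sits on boron through C6. Here is the step, with a difluoromethoxy group on the ring carbon beside C1: `[Pd+:4](<-[OH:5][B-:2]([c:6]1cccs1)(O)O)(<-[P:3](c1ccccc1)(c1ccccc1)c1ccccc1)[c:1]1c(OC(F)F)nc(n(c1)[C@@H]1O[C@H](CO)[C@H]([C@H]1O)O)=O>>[Pd:4](<-[OH:5][B:2](O)O)([c:1]1cn(c(nc1OC(F)F)=O)[C@H]1[C@H](O)[C@@H]([C@H](O1)CO)O)([c:6]1cccs1)<-[P:3](c1ccccc1)(c1ccccc1)c1ccccc1` Palladium also holds the hydroxyl O5, whose oxygen carries B2, and B2 holds two further hydroxyl groups. In kind, the step is a transmetalation from boron to palladium. Pd4-C6 forms and C6-B2 breaks. A neural network potential named OrbMol v2 gave the geometries and energies. P3 belongs to triphenylphosphine. At the start C6 is bound to B2 and already reaches the fourth site on Pd4.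

The forecaster read the start as a tight ion pair, a cationic palladium centre held by the hydroxyl O5 of an anionic boronate, with the ring of Pd4, O5, B2 and C6 already assembled and little reorganisation left to do. The thienyl ring looked like a good migrating group to the forecaster, electron-rich, its ipso carbon able to use its pi density toward the metal while still attached to boron. The carbon–boron bond of the boronate also seemed weakened and polarised, which led the forecaster to a low barrier, lower than for a neutral boron partner, though the tension of the small ring and the poor position opposite the phosphine kept it from vanishing. At the saddle point the forecaster pictured C6 nearly bonded to Pd4, with C6-B2 well stretched and boron starting to flatten. For the end the forecaster counted a strong palladium–carbon sigma bond, a neutral boric acid regaining its oxygen-to-boron pi donation, and the loss of charge separation, all strongly favourable in the gas phase. Against these stood O5 as a weak dative donor and the thienyl group sitting opposite the phosphine, and the forecaster settled on a clearly exothermic step.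

Now we put the calculation beside that forecast. The potential approximates ωB97M-V in def2-TZVPD. Where do the atoms around palladium sit? At the saddle point the four atoms on Pd4 pair off, C6 across from P3 and O5 across from C1. At the transition state the angle P3-Pd4-C6 is 176°, at the end 174°. At the saddle point Pd4-C6 comes to 2.13 Å; it is 2.30 Å at the start and 2.02 Å at the end. The guess of 2.22 Å for the forming bond at the transition state proved 0.09 Å too long. C6-B2 moves from 1.66 Å at the start to 2.00 Å in the transition structure. The forecast of 1.90 Å for the breaking bond at the saddle point ended up 0.10 Å too short. What about the bridge through O5? B2-O5 reads 1.48 Å in the transition structure, against 1.54 Å at the start and 1.41 Å at the end. Pd4-O5 passes from 2.12 Å at the start to 2.15 Å in the transition structure. At the start Pd4-P3 is 2.27 Å, at the transition state 2.31 Å, at the end 2.39 Å. The angle C1-Pd4-C6 goes from 103° at the start to 91° in the transition structure and to 86° at the end.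

We turn to the energies. Gas-phase electronic energy is meant, measured from the starting minimum. We write down a climb of 8.8 kcal/mol to the saddle point. The barrier comes from one starting conformer. The guess for the barrier, 8.0 kcal/mol, lay 0.8 kcal/mol too low. The step ends 5.0 kcal/mol below its start. Our tally also carries a barrier of 13.8 kcal/mol for the way back. The guess for the end minus the start, -14.0 kcal/mol, was 9.0 kcal/mol too low. Only this step of the cycle was computed.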